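`COC(=O)C[C:3]#[N+:8][S-:2].c1cc([C:7]#[CH:1])co1>>COC(=O)C[c:3]1[n:8][s:2][c:7](-c2ccoc2)[cH:1]1`

`CCC[C:3]#[N+:8][S-:2].c1cc([C:7]#[CH:1])co1>>CCC[c:3]1[n:8][s:2][c:7](-c2ccoc2)[cH:1]1`

The two reactions drawn here belong to one class: read from left to right, each is a 1,3-dipolar cycloaddition of a nitrile sulfide to an alkyne.

Same in both: the alkyne partner, a furan ring with an ethynyl group on a ring carbon one atom removed from the ring oxygen. The alkyne is terminal: C1 carries the hydrogen and C7 carries the furan ring. Also the same is the nitrile sulfide core: C3 is triple-bonded to N8, which has the positive formal charge, and N8 is bonded to S2, which has the negative one.

Now the bonds, identical for both reactions. C3-C1 forms and S2-C7 forms. No bond breaks as drawn. C3-N8 and C1-C7 are drawn as triple bonds on the left and as ring bonds on the right. Nitrogen and sulfur stay bonded to each other.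

Each product is an isothiazole, a five-membered ring of sulfur, nitrogen and three carbons. Going round it: C3, N8, S2, C7, C1. The furan ring stays on C7 and C1 keeps its hydrogen.

The one change is the group on C3. In the (methoxycarbonyl)methyl member, C3 carries a methylene carbon bearing a methyl ester. In the propyl member, C3 carries a straight chain of three carbons. Either way the group sits directly on a reacting atom, one that takes on a new bond, and it is still there on C3 of the product.

A barrier means, for both members, the height above the separated molecules; one set of geometries, from the gas phase, serves both media; every barrier below is an electronic energy at B3LYP-D3(BJ)/def2-SVP; a gap is called only where it is larger than 1.0 kcal/mol.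

In the gas phase, the (methoxycarbonyl)methyl member has a barrier of 5.2 kcal/mol and the propyl member one of 6.8 kcal/mol; the (methoxycarbonyl)methyl member's is the lower by 1.6 kcal/mol.

The barriers in a conductor-like polarizable continuum model of toluene are 7.3 kcal/mol for the (methoxycarbonyl)methyl member and 8.3 kcal/mol for the propyl member, a gap of 1.0 kcal/mol: too close to call.

With the change of medium the (methoxycarbonyl)methyl member's barrier moves by +2.1 kcal/mol and the propyl member's by +1.5 kcal/mol; the gap, the propyl member's barrier less the (methoxycarbonyl)methyl member's, goes from +1.6 kcal/mol to +1.0 kcal/mol: a move of 0.6 kcal/mol.

Over 312 counted pairs, made of 247 reactions of this class, the same change of medium moves a barrier by 1.2 kcal/mol in the median and a pair's gap by 0.1 kcal/mol, sizes without sign; eight of ten gaps move by 0.3 kcal/mol or less; where the gap is called in the gas phase, in 99 pairs, the order holds in the conductor-like model of toluene in 91, turns in none and is too close to call in 8; this pair is among those counted.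

Turning to a further pair of the class, what the gap is in the gas phase serves as the estimate in the conductor-like model of toluene, and 0.3 kcal/mol is what eight of ten keep within; a single barrier is another matter: its median move, 1.2 kcal/mol, is at least twice the gap's, 0.1 kcal/mol; these numbers are on the change of medium alone, not on how true the continuum model is.

This pair's gap moves by 0.6 kcal/mol, beyond the 0.3 kcal/mol that eight of ten keep; the pair's order, called in the gas phase, comes too close to call in the conductor-like model of toluene.

How often such an estimate holds was counted on some computed cases of the class; for further cases it may hold less often.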